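Bonds to make and break in `c1ccc(C[C@H:3]2[CH:1]=[CH:4][CH2:2]2)cc1>>c1ccc(C/[CH:3]=[CH:1]/[CH:4]=[CH2:2])cc1`: C3-C2 breaks, C3-C1 rises to a double bond, C4-C2 rises to a double bond, and C1-C4 drops to a single bond. That's the whole list, and no pair of atoms gets joined here that was unbonded in the reactant.

Reading the reactant slowly, since the labels are easy to mix up: the ring has four atoms. C3 is the ring carbon with the benzyl group and one hydrogen, and it is bonded to C1 and C2. C1 and C4 are the two alkene carbons. C2 is the ring methylene, bonded to C4 and C3. Breaking C3-C2 cuts the ring between the substituted carbon and the methylene, so the ring becomes an open chain running C3, C1, C4, C2. That chain is a diene with C2 as its methylene end and the benzyl group on C3 at the other end.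

Bookkeeping check: the reactant has four links among these carbons, one of them double. The product has three links, two of them double. Counting a double bond as two gives five on each side.

No hydrogen moves: each of the four carbons carries as many hydrogens in the product as in the reactant. The phenyl ring and the methylene of the benzyl group have no changing bonds. No atom bears a formal charge on either side. C3 is a stereocentre as drawn. The product has no stereocentre, and its C3-C1 double bond is drawn trans, with the benzyl group and C4 on opposite sides.

How high is the saddle point on the way from the ring to the open chain?

No structure was relaxed in a solvent: each number there rests on single points at the gas-phase geometries and is set against the gas phase; energies are electronic, at B3LYP-D3(BJ)/def2-SVP, the barrier counted from the minimum at the reactant end of the path; 0.5 kcal/mol or less counts as about the same.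

The calculation gives this ring opening a barrier of 33.1 kcal/mol in the gas phase.

The conductor-like model leaves the barrier unchanged to the tenth of a kcal/mol in acetonitrile and leaves it unchanged to the tenth of a kcal/mol in toluene: both count as about the same as in the gas phase.

SMD raises the barrier by 0.5 kcal/mol in acetonitrile and raises it by 0.5 kcal/mol in toluene: both count as about the same as in the gas phase.

Which of the two continuum models is used, the conductor-like one or SMD, moves the barrier by no more than 0.5 kcal/mol for either solvent.

By charge is meant the IAO charge.

The labelled atoms are the four ring carbons of the reactant as drawn, C3 with the benzyl group, C1 and C4 at the double bond and C2 the methylene; C3-C2 breaks, C3-C1 and C4-C2 rise to double bonds, and C1-C4 drops to a single bond.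

The labelled atoms bear about as much charge, whatever its sign, at the transition state as at the reactant end of the path.

Take 100 steps computed alike whose labelled atoms bear about as much charge, signs aside, at the transition state: acetonitrile in the conductor-like model lowers the barrier in 47 of them, leaves it about the same in 35 and raises it in 18; this step is among the 35 with about the same barrier; in SMD acetonitrile leaves this step's barrier about the same.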